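This case opens with the frontier orbitals of two molecules: partner A is `[CH:5]#[C:2]CC(C)C`, which bears C2 and C5, and partner B is `Cl[B:1](Cl)[Cl:7]`, which bears B1 and Cl7. The calculation places the HOMO of partner A at -7.3 eV at B3LYP-D3(BJ)/def2-SVP and the LUMO of partner A at 0.9 eV at B3LYP-D3(BJ)/def2-SVP. Partner B has the HOMO of partner B at -8.6 eV at B3LYP-D3(BJ)/def2-SVP and the LUMO of partner B at -1.5 eV at B3LYP-D3(BJ)/def2-SVP. Which pairing of a filled with an empty orbital lies closer? Here, the gap from the HOMO of partner B to the LUMO of partner A at B3LYP-D3(BJ)/def2-SVP, 9.5 eV, is larger than the gap from the HOMO of partner A to the LUMO of partner B at B3LYP-D3(BJ)/def2-SVP, 5.8 eV.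

The step as drawn is `CC(C)C[C:2]#[CH:5].Cl[B:1](Cl)[Cl:7]>>CC(C)C/[C:2](=[CH:5]/[Cl:7])[B:1](Cl)Cl`. As drawn, from left to right, this step is a haloboration of an alkyne, boron and the halogen adding to one side over four centres.

The structures fix the bookkeeping. C2 carries a branched alkyl chain, and C5 carries one hydrogen. B1 carries Cl7 and two further chlorine atoms. Two bonds form, C2-B1 and C5-Cl7, and one breaks, B1-Cl7, while C2-C5 drops to a double bond. Three questions remain open. How far has each bond come at the saddle point? In what sequence do the bonds change? Where does charge move?

Charges are IAO charges and bond orders are Wiberg bond orders in the IAO basis, at B3LYP-D3(BJ)/def2-SVP. The optimised saddle point, with a single imaginary frequency of 239i cm-1, has 1.69 Å for C2-B1 and 2.39 Å for C5-Cl7 and 1.95 Å for B1-Cl7 at the transition state. The reference distances at the two ends of the path are C2-B1 at 1.56 Å and C5-Cl7 at 1.76 Å at the product end of the path, and B1-Cl7 at 1.75 Å at the reactant end of the path.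

In terms of bond order, C2-B1 has covered 70% of the way to its product bond order at the transition state, and C5-Cl7 has covered 29% of the way to its product bond order. For the bond being broken, B1-Cl7 has covered 36% of the way to its product bond order. Over the whole set, the three forming and breaking bonds have made 45% of their change in bond order on average, and the saddle point is central.

As for the sequence, along the path the bonds change in one stage, and along the path C5-Cl7 lags behind C2-B1. In the same way, along the path B1-Cl7 lags behind C2-B1, and along the path C5-Cl7 and B1-Cl7 change together.

The charges on the atom receiving the chlorine come next, with -0.25 e on C5 at the reactant end of the path and 0.00 e on C5 at the transition state. The migrating chlorine itself has -0.04 e on Cl7 at the reactant end of the path and -0.14 e on Cl7 at the transition state.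

Only now do the energies enter. Unless something else is named, an energy here is an electronic energy at B3LYP-D3(BJ)/def2-TZVP on geometries from B3LYP-D3(BJ)/def2-SVP in the gas phase and a barrier is counted from the separated molecules. How high is the climb? The calculation arrives at a barrier that comes to 17.3 kcal/mol above the separated molecules, in electronic energy at B3LYP-D3(BJ)/def2-TZVP//B3LYP-D3(BJ)/def2-SVP in the gas phase. Where does the step end? It closes with a reaction energy that comes to -16.5 kcal/mol between the separate, relaxed molecules of the two sides, in electronic energy at B3LYP-D3(BJ)/def2-TZVP//B3LYP-D3(BJ)/def2-SVP in the gas phase.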